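Reactant end of the path, everything still as drawn: `C[C-:3]=[N+:6]=[C:1](C)O.C[CH3:5]>>C/[C:3](=[N:6]/[CH:1](C)O)[CH2:5]C`. Left of the arrow stand two partners. One is `C[C-:3]=[N+:6]=[C:1](C)O`, a three-atom chain of C3, N6 and C1, with a formal minus charge on C3 and a formal plus charge on N6. C3 carries a methyl group; C1 carries a methyl group and a hydroxyl group. The other partner is ethane, `C[CH3:5]`, with C5 as one of its carbons and H5 as one of the hydrogens on C5.

Right of the arrow stands `C[CH2:5]/[C:3](C)=[N:6]\[CH:1](C)O`, and the labels say what has to happen. C5-H5 breaks. H5 ends up on C1, so C1-H5 is a new bond. C5 ends up on C3, so C5-C3 is a new bond too. That makes two bonds that form and one that breaks. C1-N6 is drawn double on the left and single on the right: it drops to a single bond. C3 and N6 are drawn doubly bonded on both sides, and the product as drawn carries neither formal charge.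

For these notes, by bond order is meant the Wiberg bond order in the IAO basis. Things to settle on the way through: how high is the barrier, where does the transition state lie, does an intermediate show up, and which of the two new bonds has come further at the transition state?

What follows is electronic energy at B3LYP-D3(BJ)/def2-SVP in the gas phase wherever nothing else is named, with each barrier counted from the complex of the two partners.

Three contacts are the ones to look at on the way up: the two that H5 makes, to C5 and to C1, and the gap between C5 and C3. At 25% of the stretch of the path in which the bonds change the electronic energy at B3LYP-D3(BJ)/def2-SVP in the gas phase is 40.1 kcal/mol above the complex of the two partners, with C5-C3 at 2.52 Å (bond order 0.20), C1-H5 at 1.47 Å (0.30), C5-H5 at 1.27 Å (0.65).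

The top of the climb is the saddle point, and its height comes next. The saddle point carries a barrier in electronic energy above the complex of the two partners at B3LYP-D3(BJ)/def2-SVP in the gas phase that comes to 42.1 kcal/mol. Beside it stands a barrier in electronic energy above the complex of the two partners at ωB97M-V/def2-TZVP//B3LYP-D3(BJ)/def2-SVP in the gas phase that comes to 45.2 kcal/mol.

Where does that saddle point sit? The transition state lies at 29% of the stretch of the path in which the bonds change, and judged by how far the bond changes have come, the transition state is central. Now the two new bonds at that same spot. At the transition state, C5-C3 is less advanced than C1-H5. Is there anything on the path besides that one saddle point? The path runs in one stage.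

Past the saddle point, the same three contacts are worth another look, with C5 and C3 as the pair to watch. At 97% of the stretch of the path in which the bonds change the electronic energy at B3LYP-D3(BJ)/def2-SVP in the gas phase is 4.6 kcal/mol below the complex of the two partners, with C5-C3 at 1.94 Å (bond order 0.86), C1-H5 at 1.09 Å (0.91), C5-H5 at 2.02 Å (0.02). The point at 97% of that stretch is not the path's end: its energy stands 37.4 kcal/mol above the minimum at the product end of the path. The whole step has a reaction energy in electronic energy between the minima at the two ends of the path at B3LYP-D3(BJ)/def2-SVP in the gas phase that comes to -42.0 kcal/mol.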